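In `CO[C:6](=[O:4])[CH-:5][N+:2]#[C:7]c1cccc(Cl)c1` a methyl ester group stands on the anionic carbon C5, with C6 as its carbonyl carbon and O4 as its carbonyl oxygen, and a meta-chlorophenyl ring stands on C7, the carbon end of the C7-N2 triple bond. The reaction as drawn is `CO[C:6](=[O:4])[CH-:5][N+:2]#[C:7]c1cccc(Cl)c1>>CO[c:6]1[o:4][c:7](-c2cccc(Cl)c2)[n:2][cH:5]1`. The step drawn here, read from left to right, is a ring closure of a C-acyl nitrile ylide to an oxazole.

The reactant is an open chain with two formal charges: minus on C5, which bears one hydrogen, and plus on N2. The product `CO[c:6]1[cH:5][n:2][c:7](-c2cccc(Cl)c2)[o:4]1` carries no formal charge; it is a five-membered ring holding one oxygen and one nitrogen. One bond is new on the product side: C7-O4 forms, joining the carbonyl oxygen to the carbon that bears the aryl ring. The chain O4, C6, C5, N2, C7 has its two ends linked by this new bond, and those five atoms make up the ring. No bond breaks as drawn; the other changes are changes of bond order. C6-O4, the carbonyl double bond of the reactant, drops to a single bond, and O4 becomes the ring oxygen. C5-C6, single in the reactant, rises to a double bond in a Kekulé drawing of the product. C7-N2, triple in the reactant, is double in that same drawing. The former ester carbon C6 is now a ring carbon bearing a methoxy group, and the hydrogen on C5 is the one hydrogen attached to the new ring.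

The level is B3LYP-D3(BJ)/def2-SVP in the gas phase, for geometries and harmonic frequencies too; a reaction energy here is the product side's energy less the reactant side's, taken between the reactant and the product, each at its lowest located minimum; throughout this class one molecule becomes another. In electronic energy the reaction energy is -24.5 kcal/mol, with zero-point energy -22.3 kcal/mol: this step's correction comes to +2.2 kcal/mol. Every vibration keeps some energy even at absolute zero, its zero-point energy, and the correction is the change of that energy; no molecule is gained or lost here, so the correction reflects stiffer or softer vibrations, not more or fewer of them. Over 17,607 computed steps of every class in which one molecule becomes another (up to 26 non-hydrogen atoms), the corrections have their median at 0.0 kcal/mol; -0.9 kcal/mol to +1.9 kcal/mol holds four in five; for any such step of a class not counted here the rule by the count of molecules lets the electronic reaction energy stand as the estimate; margin 1.9 kcal/mol. In this class by itself 54 steps are counted: a median correction of +2.2 kcal/mol, with four in five from +1.8 kcal/mol to +2.5 kcal/mol; this step's own correction lies inside that range. The class's rule gives a further step's reaction energy with zero-point energy as its electronic reaction energy plus 2.2 kcal/mol, and its margin is 0.4 kcal/mol, and at least four in five of the counted corrections lie that near the median; both margins are on the correction between the two kinds of energy, neither on the level's own error. On this step the rule by the count of molecules adds nothing: -24.5 kcal/mol against -22.3 kcal/mol computed, 2.2 kcal/mol apart, outside the count's margin of 1.9 kcal/mol. The class's rule on this step: -24.5 kcal/mol plus 2.2 kcal/mol gives -22.3 kcal/mol, which is the computed value to the tenth; of the two the class's rule lands nearer. This step's electronic reaction energy is better taken from ωB97M-V/def2-TZVP, which on the same geometries gives -31.7 kcal/mol.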